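A: The forecaster could see the two structures and the bonds that change, and it could see no number from the calculation. This is what it had: `c1(-c2c[c:6](on2)[O-:8])ccc(Cl)cc1.c1c(F)ccc([CH2:9][Br:2])c1>>c1c(-c2no[c:6](c2)[O:8][CH2:9]c2ccc(cc2)F)ccc(c1)Cl.[Br-:2]`

B: Read the drawing for me.

A: The substrate is an anion, with O8 bearing the negative charge on C6 of the ring, and a chlorophenyl group stands elsewhere on that ring. In the fluorobenzyl bromide, C9 is the methylene carbon that carries Br2, and the fluorine sits para to it. O8-C9 forms and C9-Br2 breaks.

B: What kind of step is that?

A: The drawing shows an SN2 attack on an alkyl halide by an aryloxide.

B: Then how did the forecaster reach a barrier?

A: The forecaster reasoned that the charge of the anion was delocalized. It judged O8 to be a weak nucleophile that had to localize charge partly to attack. The forecaster expected strong binding between the two partners, and it reasoned that this binding would count against the reaction. The benzylic centre should help in the other direction, because the aromatic ring would conjugate with C9. The forecaster concluded that these factors would give a barrier clearly above that of a hard localized anion.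

B: And the two distances?

A: The forecaster pictured a loose transition state with a good leaving group. It expected C9-Br2 to be stretched beyond its normal length, and it expected O8-C9 to remain long. The weak nucleophile should leave the bromide substantially loosened at that O8-C9 distance.

B: So what comes out?

A: Both energies and geometries were computed with a neural network potential, OrbMol v2. Gas-phase electronic energy is meant, measured from the complex of both partners, where nothing else is named. The step carries a barrier of 17.2 kcal/mol. The blind forecast of 12.0 kcal/mol for the barrier turned out 5.2 kcal/mol too low. The path began from one starting conformer.

B: How far have the bonds changed at the transition state?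

A: Bond orders (Wiberg) and charges come from GFN2-xTB. The saddle point carries a bond order of 0.32 for O8-C9 in the transition state, a bond order of 0.43 for C9-Br2 and a bond order of 1.34 for O8-C6.

B: Where does the charge go?

A: The substrate has given up charge at the saddle point, and the fluorobenzyl bromide has taken up charge at the transition state.

B: What of O8-C9?

A: The product has O8-C9 of length 1.47 Å at the product end of the path, and the saddle point shows O8-C9 measuring 2.00 Å at the saddle. The forecast of 2.02 Å for O8-C9 was 0.02 Å too long.

B: And C9-Br2?

A: The reactant has C9-Br2 measuring 1.98 Å at the start of the path, and the saddle point shows a C9-Br2 separation of 2.56 Å at the transition state. The forecast of 2.33 Å for C9-Br2 was 0.23 Å too short. The potential approximates ωB97M-V in def2-TZVPD.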